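`C[C:1]#[N+:4][O-:3].CC/[CH:8]=[CH:7]/[N+](=O)[O-]>>CC[C@@H:8]1[C:1](C)=[N:4][O:3][C@H:7]1[N+](=O)[O-]`

`C[C:1]#[N+:4][O-:3].O=[N+]([O-])/[CH:7]=[CH:8]/C1CC1>>C[C:1]1=[N:4][O:3][C@H:7]([N+](=O)[O-])[C@H:8]1C1CC1`

Each of the two reactions drawn here, read from left to right, is a 1,3-dipolar cycloaddition of a nitrile oxide to an alkene.

The one change between the two structures lies on C8: the ethyl member carries an ethyl group there, and the cyclopropyl member a cyclopropyl group. C8 is itself a reacting atom, one that gains a bond, so the varied group stands directly on the reaction centre. The rest of the drawing is shared by the two members. One partner is acetonitrile oxide, in which a methyl group sits on C1, C1 is triply bonded to N4, N4 bears a formal positive charge, and O3, bonded to N4, bears a formal negative charge. The other partner is an alkene whose double bond joins C7 and C8. C7 bears a nitro group and one hydrogen, C8 bears the varied group and one hydrogen, and these two substituents stand trans across the double bond. The drawing shows no bond that breaks. Two bonds form, C1-C8 and O3-C7. C8-C7 drops to a single bond, and C1-N4 drops from triple to double. Each product is an isoxazoline, a five-membered ring of C1, N4, O3, C7 and C8, with the methyl group on C1, the nitro group on C7 and the varied group on C8.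

Both levels use one set of geometries, optimised at B3LYP-D3(BJ)/def2-SVP; all barriers here are electronic energies in the gas phase; gaps of 1.0 kcal/mol or less are left uncalled; for either member a barrier is the height above the separated molecules. The ethyl member comes to a barrier of 8.9 kcal/mol at B3LYP-D3(BJ)/def2-SVP, the cyclopropyl member to one of 10.4 kcal/mol; the gap is 1.5 kcal/mol, and the lower barrier is the ethyl member's. At ωB97M-V/def2-TZVP one finds a barrier of 13.4 kcal/mol for the ethyl member and of 14.8 kcal/mol for the cyclopropyl member; between the two lies a gap of 1.4 kcal/mol, the ethyl member being the lower. The change from B3LYP-D3(BJ)/def2-SVP to ωB97M-V/def2-TZVP moves the ethyl member's barrier by +4.5 kcal/mol and the cyclopropyl member's by +4.4 kcal/mol; with its sign, as the cyclopropyl member's barrier less the ethyl member's, the gap reads +1.5 kcal/mol and then +1.4 kcal/mol: a move of 0.1 kcal/mol. With 781 pairs of 884 reactions of this class counted, by size, the median move is 4.8 kcal/mol for a barrier and 0.3 kcal/mol for a gap, and eight gaps of ten move by 0.6 kcal/mol or less; among the 445 pairs with a called gap at B3LYP-D3(BJ)/def2-SVP the order is the same at ωB97M-V/def2-TZVP for 409, the other way round for none and too close to call for 36; the count takes in this pair too. As for a further pair of this class, the gap at B3LYP-D3(BJ)/def2-SVP stands for the gap at ωB97M-V/def2-TZVP, give or take 0.6 kcal/mol in eight cases of ten; the barriers themselves move at least twice as far: 4.8 kcal/mol in the median against 0.3 kcal/mol; the 0.6 kcal/mol comes from the spread of the gaps' moves and says nothing of the error of either level. This pair's gap moves by 0.1 kcal/mol, within the allowance of 0.6 kcal/mol; the ethyl member has the lower barrier at B3LYP-D3(BJ)/def2-SVP and at ωB97M-V/def2-TZVP alike: the order holds.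

How often such an estimate holds was counted on some computed cases of the class; for further cases it may hold less often.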